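Start with what hangs on the reacting atoms in `Cl[C:1]#[N+:2][N-:9]c1ccccc1.N#CC[CH:7]=[CH2:8]>>N#CC[C@H:7]1[C:1](Cl)=[N:2][N:9](c2ccccc2)[CH2:8]1`. The step drawn here, read from left to right, is a 1,3-dipolar cycloaddition of a nitrile imine to an alkene.

The nitrile imine `Cl[C:1]#[N+:2][N-:9]c1ccccc1` is a chain of three reacting atoms: C1, N2 and N9. C1 at one end carries a chlorine atom and is joined to N2 by a triple bond. N2 in the middle carries the formal positive charge and has no substituent of its own. N9 at the other end carries the formal negative charge and a phenyl group, attached directly through a ring carbon. The alkene `[CH2:8]=[CH:7]CC#N` brings a double bond between C7 and C8. C8 is a plain methylene end with two hydrogens. C7 carries one hydrogen and a cyanomethyl group, which places the cyano group one carbon away from C7, with a methylene link between them. The chlorine, the phenyl group and the cyanomethyl group stay where they are through the step, and no bond to any of them changes.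

Two bonds form, and both join the two molecules. C1-C7 is a new carbon-carbon bond, from the chlorine-bearing end of the chain to the substituted alkene carbon. N9-C8 is a new carbon-nitrogen bond, from the phenyl-bearing nitrogen to the methylene end. C7-C8 drops to a single bond. The product `N#CC[C@@H:7]1[CH2:8][N:9](c2ccccc2)[N:2]=[C:1]1Cl` has a new five-membered ring of three carbons and two nitrogens, with no formal charges. In it C1 bears the chlorine and a double bond to N2, N9 bears the phenyl group, and C7 is a stereocentre bearing a hydrogen and the cyanomethyl group.

Barriers from the complex of the two partners, in electronic energy, in the gas phase, on geometries optimised at B3LYP-D3(BJ)/def2-SVP. The two molecules first bind to a complex that lies 8.2 kcal/mol below them at B3LYP-D3(BJ)/def2-SVP; the saddle point lies above that complex and 2.2 kcal/mol below the separated molecules: hence the barriers here count from the complex. One caution: in a basis of this size each partner borrows the other's basis functions once the two are close, which lowers the complex and the transition state by a few kcal/mol against the separated molecules (basis-set superposition). 6.0 kcal/mol at B3LYP-D3(BJ)/def2-SVP, 8.8 kcal/mol at ωB97M-V/def2-TZVP: this step's barrier moves by +2.8 kcal/mol between the two. That move has a median of +1.8 kcal/mol in its class (285 steps computed alike) and runs from +0.5 kcal/mol to +3.1 kcal/mol in eight of ten: this step lies inside that span. The barrier at B3LYP-D3(BJ)/def2-SVP with the class's median added came within 1.3 kcal/mol of the barrier at ωB97M-V/def2-TZVP in eight of ten or more of these steps: allow for as much on a next step of the class. For this step the sum is 7.8 kcal/mol and the barrier at ωB97M-V/def2-TZVP 8.8 kcal/mol: 1.0 kcal/mol apart, within the allowance; without the median added the miss is 2.8 kcal/mol; this step is itself among the 285 steps counted.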